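For `c1cncc([C@H:5]2[CH:8]=[CH:2][O:3]2)c1>>c1cncc(/[CH:5]=[CH:8]\[CH:2]=[O:3])c1`, which bonds among O3, C2, C8 and C5 have to be made and broken, and how high is the barrier of this step?

As drawn, from left to right, this step is a four-electron ring opening of a 2H-oxete.

One bond has to be broken, O3-C5, and no pair of atoms that stood apart in the reactant has to be joined. Three further bonds change their order, all of them inside the same chain of atoms.

The reactant `[CH:2]1=[CH:8][C@H:5](c2cccnc2)[O:3]1` has a four-membered ring made up of O3, C2, C8 and C5. O3 is the ring oxygen, singly bonded to C2 and to C5, and it bears nothing else. C2 and C8 are joined by the ring's double bond, and each of them bears one hydrogen. C5 is the saturated ring carbon and the one stereocentre as drawn. It bears one hydrogen and a pyridine ring, attached through a carbon that is separated from the ring nitrogen by one further carbon. The atoms of the pyridine ring carry no labels, and none of its bonds is among those that change.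

O3-C5 breaks, and this opens the four-membered ring between the oxygen and the carbon that bears the pyridine ring. O3-C2 rises to a double bond. C2-C8 drops to a single bond. C8-C5 rises to a double bond. No atom enters or leaves, the reactant and the product are isomers, and the atoms keep the sequence O3, C2, C8, C5, with O3 and C5 now as the two ends of an open chain.

What is new in the product `[O:3]=[CH:2]/[CH:8]=[CH:5]\c1cccnc1` is an aldehyde group, made up of C2 and O3, and a double bond between C8 and C5, across which the aldehyde carbon and the pyridine ring stand on the same side as drawn.

B3LYP-D3(BJ)/def2-SVP for energies, geometries and harmonic frequencies alike, an ideal gas at 298.15 K and 1 atm; in this class one molecule passes through the saddle point, and barriers count from the reactant at its lowest located minimum.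

Added here are the changes in zero-point energy and thermal enthalpy and the entropy term, which is minus the temperature times the change in entropy.

In electronic energy 24.3 kcal/mol, in free energy 23.1 kcal/mol: this reaction's correction comes to -1.2 kcal/mol.

Over 212 counted reactions of the class: a median of -1.9 kcal/mol, -2.6 kcal/mol to -1.0 kcal/mol for four in five; here it lies inside that range.

A margin of 0.9 kcal/mol around the electronic barrier less 1.9 kcal/mol took in at least four in five of these reactions: keep it for a further reaction.

What the median correction gives here, 22.4 kcal/mol, misses the computed 23.1 kcal/mol by 0.7 kcal/mol: inside the margin.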